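Notes to self on the ring closure `C/[N:3]=[C:5](\C)C[N:1]=[C:7]=O>>C[N:3]1[C:7](=O)[N:1]2C[C@@:5]21C`. What the forecaster could see: the two drawn structures, the list of bonds that change, the level and the medium. What it could not see: any energy, any length, any bond order from the calculation.

The structures by themselves say a fair amount. The reactant `C/[N:3]=[C:5](\C)C[N:1]=[C:7]=O` carries an imine and an isocyanate, linked through one methylene group. The imine is N3 and C5, with a methyl group on each. The isocyanate is N1, C7 and the oxygen. In the product `C[N:3]1[C:7](=O)[N:1]2C[C@:5]12C` there are two new bonds: C5-N1 forms and N3-C7 forms. N1 is already tied to C5 through the methylene carbon, so the new C5-N1 bond closes a three-membered ring. The other new bond closes a four-membered ring out of N3, C7, N1 and C5. The two rings share an edge. As drawn, the imine double bond and the carbon-nitrogen double bond of the isocyanate both end up single.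

Now the forecaster's reasoning, kept short. The forecaster reasoned that N3 would act as the nucleophile and C7 as the electrophilic centre. It therefore expected the contact between those two atoms to be short at the saddle point, close to a stretched single bond. The forecaster thought that closing the three-membered ring onto a methyl-bearing carbon would be the reluctant part, and it expected that distance to stay clearly longer. The forecaster judged the small fused bicycle to be costly in energy, so the step should run against the energy gradient. From that it expected a saddle point that looks like the product, with both rings close to shut, and it expected a high barrier.

On to the calculation, starting with geometry. The reacting atoms N3, C7, N1 and C5 form a ring of four atoms at the saddle point, and the path runs in one stage. The optimised saddle point has C5-N1 at 1.96 Å at the transition state. On that length, the forecast of 2.05 Å for C5-N1 came out 0.09 Å too long, which counts as a hit. For reference, the same bond ends up as C5-N1 at 1.49 Å at the product end of the path. The other new bond appears as N3-C7 at 1.48 Å at the transition state. The forecast of 1.70 Å for N3-C7 came out 0.22 Å too long. Its final value is N3-C7 at 1.39 Å at the product end of the path.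

Next question: how far have the bonds come at that point? A convention for my own later reading: by bond order is meant the Wiberg bond order in the IAO basis, by charge the IAO charge, at B3LYP-D3(BJ)/def2-SVP. For the three-ring closure, C5-N1 stands at 48% of its change in bond order at the transition state. For the four-ring closure, N3-C7 stands at 76% of its change in bond order. Averaged, on average the two forming bonds stand at 62% of their change in bond order. The other two edges of the four-atom ring show up as C5-N3 with a bond order of 1.14 and N1-C7 with a bond order of 1.20. Where the saddle point sits along the path: the blind forecast that the transition state would be late holds: this is a late transition state.

Last question: how high is it? Convention for the energies: unless something else is named, an energy here is an electronic energy at ωB97M-V/def2-TZVP on geometries from B3LYP-D3(BJ)/def2-SVP in the gas phase, and a barrier is counted from the minimum at the reactant end of the path. The two ends of the path are separated by a reaction energy of 24.9 kcal/mol in electronic energy between the minima at the two ends of the path at ωB97M-V/def2-TZVP//B3LYP-D3(BJ)/def2-SVP in the gas phase. Two other functionals on the same structures are worth keeping beside it. One gives a barrier of 46.5 kcal/mol in electronic energy above the minimum at the reactant end of the path at B3LYP-D3(BJ)/def2-SVP in the gas phase. The other gives a barrier of 46.4 kcal/mol in electronic energy above the minimum at the reactant end of the path at M06-2X/def2-TZVP//B3LYP-D3(BJ)/def2-SVP in the gas phase. The value to carry in my head for this step is a barrier of 44.3 kcal/mol in electronic energy above the minimum at the reactant end of the path at ωB97M-V/def2-TZVP//B3LYP-D3(BJ)/def2-SVP in the gas phase. As to the height, the blind forecast of 44.0 kcal/mol for the barrier in electronic energy above the minimum at the reactant end of the path at ωB97M-V/def2-TZVP//B3LYP-D3(BJ)/def2-SVP in the gas phase came out 0.3 kcal/mol too low, which counts as a hit.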